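`[CH2:4]=[N+:9]=[N-:1].CC(=O)N(C)[C:2](C)=[CH2:3]>>CC(=O)N(C)[C@@:2]1(C)[CH2:4][N:9]=[N:1][CH2:3]1`

`[CH2:4]=[N+:9]=[N-:1].C[C:2]([N+](=O)[O-])=[CH2:3]>>C[C@@:2]1([N+](=O)[O-])[CH2:4][N:9]=[N:1][CH2:3]1`

The two reactions drawn here belong to one class: read from left to right, each is a 1,3-dipolar cycloaddition of a diazo compound to an alkene.

The single change between the two structures lies on C2 of the alkene: the acetyl(methyl)amino member carries an acetyl(methyl)amino group there, and the nitro member carries a nitro group, each bound through its nitrogen. The diazo compound in both members is diazomethane, a chain of three atoms running from the methylene carbon C4 through the central nitrogen N9 to the terminal nitrogen N1. In the alkene, C2 bears a methyl group besides the varied group and is doubly bonded to C3, a methylene end. Two bonds form in both members: C4-C2 forms between the methylene carbon of diazomethane and the substituted alkene carbon, and N1-C3 forms between the terminal nitrogen and the methylene end of the alkene. No bond is drawn as breaking; C4-N9 drops to a single bond, and C2-C3 drops to a single bond. The varied group sits directly on a reacting atom, the carbon at which C4-C2 forms. Each product is a five-membered ring of C2, C4, N9, N1 and C3, with a double bond between N9 and N1. In it, C2 is a ring carbon bearing the methyl group and the varied group, and C3 and C4 are ring methylene carbons.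

Both media are asked on one set of geometries, optimised in the gas phase; a barrier means, for both members, the height above the separated molecules; two barriers that lie 1.0 kcal/mol or less apart count as too close to call; the kind of energy and the level stay the same throughout: electronic energy, at B3LYP-D3(BJ)/def2-SVP. In the gas phase the barrier is 19.3 kcal/mol for the acetyl(methyl)amino member and 9.6 kcal/mol for the nitro member: the nitro member has the lower one, by 9.7 kcal/mol. The acetyl(methyl)amino member comes to a barrier of 19.5 kcal/mol in a conductor-like polarizable continuum model of acetonitrile, the nitro member to one of 9.7 kcal/mol; the gap is 9.8 kcal/mol, and the lower barrier is the nitro member's. Going from the gas phase to the conductor-like model of acetonitrile, the barrier of the acetyl(methyl)amino member moves by +0.2 kcal/mol, that of the nitro member by +0.1 kcal/mol; the nitro member's barrier less the acetyl(methyl)amino member's makes a gap of -9.7 kcal/mol before the change and of -9.8 kcal/mol after, a move of 0.1 kcal/mol. Over 120 counted pairs, made of 137 reactions of this class, a gap moves by 0.5 kcal/mol in the median where a barrier moves by 0.8 kcal/mol (sizes alone), and by 1.1 kcal/mol or less in eight pairs of ten; where the gap is called in the gas phase, in 100 pairs, the order holds in the conductor-like model of acetonitrile in 95, turns in none and is too close to call in 5; the count holds this pair too. For a further pair of this class, take the gap in the gas phase as the estimate of the gap in the conductor-like model of acetonitrile, usually to within 1.1 kcal/mol; against a gap's 0.5 kcal/mol, a barrier's own median move is 0.8 kcal/mol: more, but not twice as much; these numbers are on the change of medium alone, not on how true the continuum model is. This pair's own move of the gap, 0.1 kcal/mol, lies within the 1.1 kcal/mol of eight in ten; the pair's order holds: the nitro member has the lower barrier in the gas phase and in the conductor-like model of acetonitrile.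

How often such an estimate holds was counted on some computed cases of the class; for further cases it may hold less often.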